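I start with the drawing: `COc1cc[c:1]([O:5][C:8](SC)=[S:6])cc1>>COc1cc[c:1]([S:6][C:8](SC)=[O:5])cc1`. C1 is a carbon of a benzene ring, and a methoxy group sits para to it. C1 carries O5. O5 is bonded to C8. C8 carries S6 through a double bond, and it also carries a methylsulfanyl group. On the right, C1 carries S6, and C8 keeps its methylsulfanyl group. So C1-S6 forms and C1-O5 breaks. O5-C8 rises to a double bond. C8-S6 drops to a single bond. The step drawn here, read from left to right, is a 1,3 shift of an aryl group from oxygen to sulfur in O-aryl thiono compounds.

I need a saddle point between these two structures. The saddle point and the minima on both sides were optimised at B3LYP-D3(BJ)/def2-SVP. Every other level here is a single point on those geometries. How high is the saddle point? How far does that number differ from level to level? Here the level is B3LYP-D3(BJ)/def2-SVP in the gas phase, energies are told in electronic energy and a barrier is measured from the reactant at its lowest located minimum, save where something else is named. The geometry's own level gives a 42.2 kcal/mol barrier above the reactant at its lowest located minimum, in electronic energy at B3LYP-D3(BJ)/def2-SVP in the gas phase. Now I go through the other levels, one at a time. I begin with a 42.5 kcal/mol barrier above the reactant at its lowest located minimum, in electronic energy at B3LYP/def2-SVP//B3LYP-D3(BJ)/def2-SVP in the gas phase. A change of basis set brings a 41.3 kcal/mol barrier above the reactant at its lowest located minimum, in electronic energy at B3LYP-D3(BJ)/6-31G(d)//B3LYP-D3(BJ)/def2-SVP in the gas phase. A third basis set brings a 39.9 kcal/mol barrier above the reactant at its lowest located minimum, in electronic energy at B3LYP-D3(BJ)/def2-TZVP//B3LYP-D3(BJ)/def2-SVP in the gas phase. Then I turn to two other names. One brings a 46.5 kcal/mol barrier above the reactant at its lowest located minimum, in electronic energy at M06-2X/def2-TZVP//B3LYP-D3(BJ)/def2-SVP in the gas phase. The other brings a 44.0 kcal/mol barrier above the reactant at its lowest located minimum, in electronic energy at ωB97M-V/def2-TZVP//B3LYP-D3(BJ)/def2-SVP in the gas phase.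

Now the far end of the path. What separates the two minima? The geometry's own level gives a reaction energy of -14.1 kcal/mol between the reactant and the product, each at its lowest located minimum, in electronic energy at B3LYP-D3(BJ)/def2-SVP in the gas phase. I keep the order of levels. First I have a reaction energy of -14.0 kcal/mol between the reactant and the product, each at its lowest located minimum, in electronic energy at B3LYP/def2-SVP//B3LYP-D3(BJ)/def2-SVP in the gas phase. Next I have a reaction energy of -13.8 kcal/mol between the reactant and the product, each at its lowest located minimum, in electronic energy at B3LYP-D3(BJ)/6-31G(d)//B3LYP-D3(BJ)/def2-SVP in the gas phase. Then I reach a reaction energy of -16.7 kcal/mol between the reactant and the product, each at its lowest located minimum, in electronic energy at B3LYP-D3(BJ)/def2-TZVP//B3LYP-D3(BJ)/def2-SVP in the gas phase. The two other names bring a reaction energy of -14.5 kcal/mol between the reactant and the product, each at its lowest located minimum, in electronic energy at M06-2X/def2-TZVP//B3LYP-D3(BJ)/def2-SVP in the gas phase. The last of them brings a reaction energy of -15.8 kcal/mol between the reactant and the product, each at its lowest located minimum, in electronic energy at ωB97M-V/def2-TZVP//B3LYP-D3(BJ)/def2-SVP in the gas phase.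

Back to the barrier. What does each change of level do to it? I hold every level against the geometry's own and walk the same order again. To begin, in electronic energy in the gas phase, the change from B3LYP-D3(BJ)/def2-SVP to B3LYP/def2-SVP//B3LYP-D3(BJ)/def2-SVP moves the barrier, counted from the reactant at its lowest located minimum, by 0.3 kcal/mol: the two values count as about the same. With the basis set changed, in electronic energy in the gas phase, the change from B3LYP-D3(BJ)/def2-SVP to B3LYP-D3(BJ)/6-31G(d)//B3LYP-D3(BJ)/def2-SVP moves the barrier, counted from the reactant at its lowest located minimum, by 0.9 kcal/mol: the two values count as about the same. With the third basis set, in electronic energy in the gas phase, the change from B3LYP-D3(BJ)/def2-SVP to B3LYP-D3(BJ)/def2-TZVP//B3LYP-D3(BJ)/def2-SVP lowers the barrier, counted from the reactant at its lowest located minimum, by 2.3 kcal/mol. Turning to the other names, in electronic energy in the gas phase, the change from B3LYP-D3(BJ)/def2-SVP to M06-2X/def2-TZVP//B3LYP-D3(BJ)/def2-SVP raises the barrier, counted from the reactant at its lowest located minimum, by 4.3 kcal/mol. Finally, in electronic energy in the gas phase, the change from B3LYP-D3(BJ)/def2-SVP to ωB97M-V/def2-TZVP//B3LYP-D3(BJ)/def2-SVP raises the barrier, counted from the reactant at its lowest located minimum, by 1.8 kcal/mol.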